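The bonds that have to be made and broken are named by the atom labels of the reaction as drawn, `C[C:1](=[O:6])[O:2][CH2:7][CH:5]1CCCC1>>C[C:1]([OH:6])=[O:2].C1CC[C:5](=[CH2:7])C1`. As drawn, from left to right, this step is an ester pyrolysis (syn elimination of an acid from a carboxylic or carbonic ester). One new bond forms, H5-O6, and two bonds break, H5-C5 and C7-O2. The reactant is cyclopentylmethyl acetate, an ester of acetic acid. Its acid part is a methyl group on the carbonyl carbon C1, which carries the doubly bonded oxygen O6 and the singly bonded ester oxygen O2. O2 links C1 to the methylene carbon C7. C7 bears two hydrogens and is joined to C5, a carbon of a saturated five-membered ring. C5 holds three bonds to carbon, two inside the ring and one to C7, and its fourth bond goes to H5, the one hydrogen on that atom. The other four ring atoms are methylene carbons and stand on no list of changing bonds. At the saddle point the reacting atoms H5, O6, C1, O2, C7 and C5 form a ring of six atoms. In the acid part, O2-C1 rises to a double bond and C1-O6 drops to a single bond. C5-C7 rises to a double bond. The products are two separate molecules: acetic acid, `C[C:1](=[O:2])[OH:6]`, whose new hydroxyl group is O6 with the former H5, and methylenecyclopentane, `[CH2:7]=[C:5]1CCCC1`, whose five-membered ring now carries an exocyclic double bond at C5. Electronic energies in the gas phase, barriers from the reactant at its lowest located minimum; both levels on geometries from B3LYP-D3(BJ)/def2-SVP. At B3LYP-D3(BJ)/def2-SVP this step's barrier is 48.2 kcal/mol, at ωB97M-V/def2-TZVP 53.0 kcal/mol: a move by +4.8 kcal/mol. The class's own record, 95 steps computed alike: a median move of +4.6 kcal/mol, eight of ten from +3.4 kcal/mol to +6.2 kcal/mol: this step lies inside that span. For a next step of this class computed alike: add the class's median to the barrier at B3LYP-D3(BJ)/def2-SVP and allow for 1.6 kcal/mol: in eight of ten or more of these steps the sum lay that near the barrier at ωB97M-V/def2-TZVP. For this step the sum is 52.8 kcal/mol and the barrier at ωB97M-V/def2-TZVP 53.0 kcal/mol: 0.2 kcal/mol apart, within the allowance; taken as it is, the barrier at B3LYP-D3(BJ)/def2-SVP misses that at ωB97M-V/def2-TZVP by 4.8 kcal/mol; this step is one of the 95 steps counted.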